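The groups at the reacting atoms can be read off the reaction as drawn: `O=c1o[cH:6][cH:2][cH:7][cH:1]1.COC(=O)[C:4](NC(C)=O)=[CH2:3]>>COC(=O)[C@@:4]1(NC(C)=O)[C@@H:1]2C(=O)O[C@@H:6]([CH:2]=[CH:7]2)[CH2:3]1`. As drawn, from left to right, this step is a Diels-Alder reaction of a 2-pyrone with an alkene.

In the pyrone, a six-membered ring, the ring oxygen links the lactone carbonyl carbon to C6, and the chain C6, C2, C7, C1 runs back to that carbonyl carbon. C6 therefore stands next to the ring oxygen and C1 next to the carbonyl carbon, and each of the four carries one hydrogen. Written with localised bonds, the ring has its double bonds at C2-C6 and C1-C7, joined by the single bond C7-C2. The alkene is a methyl acrylate with an acetamido group on C4: C4 bears the methyl ester group and the nitrogen of the acetamido group, while C3 is a bare methylene end. C4-C3 is its double bond.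

Two bonds form between the molecules. C1-C4 forms between the carbon next to the lactone carbonyl and the carbon with the two substituents, and C6-C3 forms between the carbon next to the ring oxygen and the methylene end. C1-C7, C2-C6 and C4-C3 each drop to a single bond, and C7-C2 rises to a double bond. The product is bicyclic, with a new six-membered carbocycle spanned by the lactone bridge. C4 is now a quaternary carbon holding the ester and acetamido groups, C1 and C6 are bridgeheads bearing the lactone carbonyl carbon and the lactone oxygen, and C3 is a ring methylene.

Both barriers are electronic energies in the gas phase, counted from the separated molecules, on geometries from B3LYP-D3(BJ)/def2-SVP. At B3LYP-D3(BJ)/def2-SVP this step's barrier is 8.3 kcal/mol, at B3LYP-D3(BJ)/def2-TZVP 14.4 kcal/mol: a move by +6.1 kcal/mol. The 57 steps of its class computed alike show +4.9 kcal/mol in the median for that change, eight of ten between +3.9 kcal/mol and +6.1 kcal/mol: this step lies at the upper edge of that span. The barrier at B3LYP-D3(BJ)/def2-SVP with the class's median added came within 1.2 kcal/mol of the barrier at B3LYP-D3(BJ)/def2-TZVP in eight of ten or more of these steps: allow for as much on a next step of the class. For this step the sum is 13.2 kcal/mol and the barrier at B3LYP-D3(BJ)/def2-TZVP 14.4 kcal/mol: 1.2 kcal/mol apart, within the allowance; taken as it is, the barrier at B3LYP-D3(BJ)/def2-SVP misses that at B3LYP-D3(BJ)/def2-TZVP by 6.1 kcal/mol; this step is one of the 57 steps counted.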